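The bonds to be made and broken are read off the labelled reaction: `C[c:10]1[n:2][n:9][cH:4][n:1][n:5]1.C[C:11](C1CC1)=[CH2:6]>>C[C@:10]12[N:2]=[N:9][C@H:4]([N:1]=[N:5]1)[CH2:6][C@:11]2(C)C1CC1`. As drawn, from left to right, this step is a Diels-Alder reaction of an azine with an alkene. Two bonds form, C10-C11 and C4-C6, and none breaks; every other change is a change of bond order between atoms that stay joined.

The azine is an unsaturated six-membered ring of two carbons and four nitrogens, running C10, N2, N9, C4, N1, N5 and back to C10. C10 carries a methyl group and C4 carries a hydrogen, and these two ring carbons stand opposite each other across the ring. Each has two ring nitrogens as neighbours: N2 and N5 at C10, N9 and N1 at C4. N2 is joined to N9 and N1 to N5, so the four nitrogens stand as two adjacent pairs.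

The alkene has C11-C6 as its double bond. C11 bears a methyl group and a cyclopropyl group, a three-membered carbon ring joined to C11 through one of its carbons. C6 is a methylene end with two hydrogens.

C10, the ring carbon with the methyl group, is joined to C11, the alkene carbon with the two substituents. C4, the ring carbon with the hydrogen, is joined to the methylene end C6. C11-C6 drops to a single bond. In the azine ring, C10-N2, C10-N5, N9-C4 and N1-C4 each drop to a single bond. N2-N9 rises to a double bond, as does N5-N1.

What is new in the product is a bicyclic frame: C10 and C4 are bridgeheads spanned by three bridges of two atoms each, N2-N9, N5-N1 and C11-C6. C10 now bears its methyl group, N2, N5 and C11; C4 bears its hydrogen, N9, N1 and C6. C11 bears four carbon substituents: its methyl group, its cyclopropyl group, C10 and C6.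

Both barriers count from the separated molecules, at B3LYP-D3(BJ)/def2-SVP, with geometries and harmonic frequencies of that level, as ideal gases at 298.15 K and 1 atm each; in this class two molecules meet at the saddle point. The Gibbs free energy of activation is the electronic barrier plus the changes in zero-point energy and thermal enthalpy, plus the entropy term, which is minus the temperature times the change in entropy. This reaction's barrier: 10.1 kcal/mol in electronic energy, 27.1 kcal/mol in free energy; the correction is +17.0 kcal/mol. By itself the entropy term is +16.1 kcal/mol: two molecules that moved freely are one unit at the saddle point, and that motion is now vibration. Over 223 counted reactions of the class: a median of +16.0 kcal/mol, +15.1 kcal/mol to +17.0 kcal/mol for four in five; here it lies at the upper end of that range. A margin of 1.0 kcal/mol around the electronic barrier plus 16.0 kcal/mol took in at least four in five of these reactions: keep it for a further reaction. Here: 26.1 kcal/mol by the sum, 27.1 kcal/mol by the calculation: 1.0 kcal/mol apart, inside the margin.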